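Begin with the drawing: `CN(C)C(=O)[C:2]([CH:8]=[CH2:5])=[CH2:6].FC[CH:3]=[O:9]>>CN(C)C(=O)[C:2]1=[CH:8][CH2:5][C@@H:3](CF)[O:9][CH2:6]1`. The dimethylcarbamoyl group sits on C2 of the diene, and the bromo member carries bromine on that same carbon, as in `[CH2:5]=[CH:8][C:2](=[CH2:6])Br`. Both dienes meet the same aldehyde, `[O:9]=[CH:3]CF`. Two bonds form, C5-C3 and C6-O9, and C2 takes part in neither of them. It stands directly beside C6, the diene end that picks up the aldehyde oxygen O9. C8 stands between C2 and C5, the end that picks up the aldehyde carbon C3. For anyone planning a synthesis, the question is what swapping this one group does to the step.

From the structures alone, the forecaster reasoned that the aldehyde would be the electron-poor partner. It expected the barrier to fall as the diene became more electron-rich. It judged the bromo diene to be roughly neutral, since bromine would pull through the sigma framework and give back through its lone pairs. The amide carbonyl should withdraw electron density from the whole diene and raise the barrier. The forecaster thought the match of the carbamoyl group's larger coefficient at C5 with the bond to C3 would soften that penalty. The bromo member should therefore have the lower barrier.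

Unless something else is named, barriers are counted from the separated molecules and given in electronic energy, in the gas phase, at ωB97M-V/def2-TZVP//B3LYP-D3(BJ)/def2-SVP. Each member's transition state is the exo one; the endo paths are not compared here. On the two barriers, the blind forecast that the bromo member would have the lower barrier does not hold: the barrier in electronic energy above the separated molecules at ωB97M-V/def2-TZVP//B3LYP-D3(BJ)/def2-SVP in the gas phase for the dimethylcarbamoyl member, 20.9 kcal/mol, is lower than that for the bromo member, 25.3 kcal/mol. The blind forecast of 2.0 kcal/mol for the gap by which the bromo member would lie below the other, both barriers taken in electronic energy above the separated molecules at ωB97M-V/def2-TZVP//B3LYP-D3(BJ)/def2-SVP in the gas phase, came out 6.4 kcal/mol too large. For the swap on C2, the barrier in electronic energy above the separated molecules at ωB97M-V/def2-TZVP//B3LYP-D3(BJ)/def2-SVP in the gas phase of the dimethylcarbamoyl member lies 4.4 kcal/mol below that of the bromo member.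

Now to the transition states. C6-O9 closes on the carbon beside C2, and C5-C3 closes at the other end of the diene. For the progress of these bonds, by bond order is meant the Wiberg bond order in the IAO basis, at B3LYP-D3(BJ)/def2-SVP. The two members are about the same in the mean share of their change in bond order that the two forming bonds have made, the share of its change in bond order that C5-C3 has made and the share of its change in bond order that C6-O9 has made, all at the transition state. On how evenly the bonds change, the calculation gives a synchronicity of 0.84 at the transition state of the dimethylcarbamoyl member, beside a synchronicity of 0.89 at the transition state of the bromo member. The transition state is central in both members. At the end of the step, with the ring closed, the reaction energy in electronic energy between the separate, relaxed molecules of the two sides at ωB97M-V/def2-TZVP//B3LYP-D3(BJ)/def2-SVP in the gas phase for the bromo member, -30.8 kcal/mol, and that for the dimethylcarbamoyl member, -31.7 kcal/mol, are about the same. For the method that built the geometries, the barrier in electronic energy above the separated molecules at B3LYP-D3(BJ)/def2-SVP in the gas phase for the dimethylcarbamoyl member, 13.4 kcal/mol, is lower than that for the bromo member, 19.2 kcal/mol.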